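Notes to self on this fork. Start with `[CH2:1]=[CH:4][CH:6]=[O:7]`: O7 is double-bonded to C6, C6 is bonded to C4, and C4 is double-bonded to the bare methylene end C1. Then `Clc1ccc([CH:2]=[CH2:5])cc1`: the chloroaryl ring sits on C2, and C5 is the unsubstituted methylene end of the alkene. The four-atom chain ends in C1 and O7, the alkene unit ends in C2 and C5, so two bonds form and a six-membered ring closes.

There are two ways to pair the ends. In one, C1-C5 and O7-C2 form, the substituted carbon lands at oxygen, and the ring is `Clc1ccc([C@@H:2]2[CH2:5][CH2:1][CH:4]=[CH:6][O:7]2)cc1`. In the other, C1-C2 and O7-C5 form, the substituted carbon lands at the beta-carbon, and the ring is `Clc1ccc([C@@H:2]2[CH2:1][CH:4]=[CH:6][O:7][CH2:5]2)cc1`. In either pairing C4-C6 rises to a double bond; C1-C4, C6-O7 and C2-C5 each drops to a single bond. Each pairing comes in an exo and an endo form, and in all four the reacting atoms form a ring of six atoms at the transition state. The four paths by name: exo substituted carbon at oxygen, endo substituted carbon at beta-carbon, exo substituted carbon at beta-carbon, endo substituted carbon at oxygen.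

The forecaster reasoned that the four-atom chain would be the electron-poor partner, with its empty orbital concentrated on C1. It expected the filled orbital of the aryl alkene to be concentrated on C5. The forecaster thought that C1-C5 would be the best match, which would place O7 on C2. The forecaster argued that the aryl ring would stabilise a positive charge on C2 in that pairing. The forecaster expected that both paths with the substituted carbon at oxygen would lie below both paths with the substituted carbon at the beta-carbon. Within each pairing it expected attractive contacts between the two pi systems to put endo below exo. The forecaster expected that the split between pairings would be larger than the split between endo and exo.

Unless the sentence names something else, read every energy as electronic energy at ωB97M-V/def2-TZVP on geometries from B3LYP-D3(BJ)/def2-SVP in the gas phase and every barrier as measured from the separated molecules. As to the sequence of barriers, the blind forecast that the barriers would rise in the order the endo substituted carbon at oxygen path, the exo substituted carbon at oxygen path, the endo substituted carbon at beta-carbon path and the exo substituted carbon at beta-carbon path holds: in rising order of the barrier in electronic energy above the separated molecules at ωB97M-V/def2-TZVP//B3LYP-D3(BJ)/def2-SVP in the gas phase: the endo substituted carbon at oxygen path, 20.4 kcal/mol; the exo substituted carbon at oxygen path, 22.1 kcal/mol; the endo substituted carbon at beta-carbon path, 24.4 kcal/mol; the exo substituted carbon at beta-carbon path, 26.3 kcal/mol.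

Now the transition states, one at a time. By bond order is meant the Wiberg bond order in the IAO basis, by charge the IAO charge, at B3LYP-D3(BJ)/def2-SVP. Taking the exo path at oxygen, C1-C5 has covered 53% of the way to its product bond order at the transition state of the exo substituted carbon at oxygen path, and O7-C2 has covered 20% of the way to its product bond order. On the endo path at the beta-carbon, C1-C2 has covered 43% of the way to its product bond order at the transition state of the endo substituted carbon at beta-carbon path, and O7-C5 has covered 42% of the way to its product bond order. On the exo path at the beta-carbon, C1-C2 has covered 43% of the way to its product bond order at the transition state of the exo substituted carbon at beta-carbon path, and O7-C5 has covered 41% of the way to its product bond order. On the endo path at oxygen, C1-C5 has covered 55% of the way to its product bond order at the transition state of the endo substituted carbon at oxygen path, and O7-C2 has covered 14% of the way to its product bond order.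

Between the two paths at oxygen, the endo substituted carbon at oxygen path is favoured over the exo substituted carbon at oxygen path, of the paths computed: the barrier in electronic energy above the separated molecules at ωB97M-V/def2-TZVP//B3LYP-D3(BJ)/def2-SVP in the gas phase of the endo substituted carbon at oxygen path lies 1.7 kcal/mol below that of the exo substituted carbon at oxygen path. Across the pairings, the barrier in electronic energy above the separated molecules at ωB97M-V/def2-TZVP//B3LYP-D3(BJ)/def2-SVP in the gas phase of the endo substituted carbon at oxygen path lies 4.0 kcal/mol below that of the endo substituted carbon at beta-carbon path. The remaining gap is this one: the barrier in electronic energy above the separated molecules at ωB97M-V/def2-TZVP//B3LYP-D3(BJ)/def2-SVP in the gas phase of the endo substituted carbon at oxygen path lies 5.9 kcal/mol below that of the exo substituted carbon at beta-carbon path.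

What sets the transition states apart? Comparing the two new bonds at oxygen, C1-C5 is further along than O7-C2 at the transition state of the exo substituted carbon at oxygen path, and C1-C5 is further along than O7-C2 at the transition state of the endo substituted carbon at oxygen path. At the beta-carbon, C1-C2 and O7-C5 are about equally far along at the transition state of the endo substituted carbon at beta-carbon path, and C1-C2 and O7-C5 are about equally far along at the transition state of the exo substituted carbon at beta-carbon path. Placing them along the path, the transition state of the exo substituted carbon at oxygen path is early, and the transition state of the endo substituted carbon at oxygen path is early. For the other pairing, the transition state of the endo substituted carbon at beta-carbon path is central, and the transition state of the exo substituted carbon at beta-carbon path is central.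

Turning to the oxygen atom, in rising order of the charge on O7 at the transition state: the endo substituted carbon at oxygen path, -0.46 e, and the exo substituted carbon at oxygen path, -0.45 e, about the same; the endo substituted carbon at beta-carbon path, -0.41 e, and the exo substituted carbon at beta-carbon path, -0.41 e, about the same. Does the charge on O7 go along with the barrier here?

Among the four paths, in every pair that differs in both, the lower barrier in electronic energy above the separated molecules at ωB97M-V/def2-TZVP//B3LYP-D3(BJ)/def2-SVP in the gas phase goes with the more negative charge on O7 at the transition state; in two further pairs the barrier differs though that charge does not.

Now the two rings as products: in rising order of the reaction energy in electronic energy between the separate, relaxed molecules of the two sides at ωB97M-V/def2-TZVP//B3LYP-D3(BJ)/def2-SVP in the gas phase: the endo substituted carbon at oxygen path, -30.8 kcal/mol, and the exo substituted carbon at oxygen path, -30.8 kcal/mol, about the same; the endo substituted carbon at beta-carbon path, -29.4 kcal/mol, and the exo substituted carbon at beta-carbon path, -29.4 kcal/mol, about the same. Does the reaction energy go along with the barrier here?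

Among the four paths, in every pair that differs in both, the lower barrier in electronic energy above the separated molecules at ωB97M-V/def2-TZVP//B3LYP-D3(BJ)/def2-SVP in the gas phase goes with the lower reaction energy between the separate, relaxed molecules of the two sides; in two further pairs the barrier differs though the reaction energy does not.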